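Here is the drawing I start from: `C[N-:9][N+:4]#[C:7]C(F)(F)F.Fc1c(F)c(F)c(C[C:2]#[CH:1])c(F)c1F>>C[n:9]1[n:4][c:7](C(F)(F)F)[cH:1][c:2]1Cc1c(F)c(F)c(F)c(F)c1F`

As drawn, from left to right, this step is a 1,3-dipolar cycloaddition of a nitrile imine to an alkyne.

Look at what sits on the reacting atoms. In the left-hand molecule N9, N4 and C7 lie in a row. N9 carries a methyl group and a formal negative charge, N4 carries a formal positive charge, and C7 carries the trifluoromethyl group. In the right-hand molecule C1 is the end of the alkyne and carries a hydrogen. C2 carries a methylene group, which links it to a benzene ring with five fluorines on it.

Two bonds form, C7-C1 and N9-C2. So the carbon with the trifluoromethyl group joins the carbon with the hydrogen, and the nitrogen with the methyl group joins the carbon with the methylene group. N9, N4, C7, C1 and C2 make up the five-membered ring of the product, with the methyl group on N9 and the methylene group on C2, side by side. C7-N4 and C1-C2 are both drawn as triple bonds in the two molecules. Both stand as ring bonds in the product, and so does N4-N9.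

What the drawing leaves open is the height of the climb and the way the two new bonds take shape. For those I turn to the calculation. What follows is electronic energy at B3LYP-D3(BJ)/def2-SVP in the gas phase wherever nothing else is named, with each barrier counted from the complex of the two partners. The bond orders are of Wiberg's kind, in the IAO basis. The path has a single stage.

Where on that path does the transition state lie? The transition state lies at 19% of the stretch of the path in which the bonds change. How high does it stand? The calculation puts the climb at a 12.4 kcal/mol barrier in electronic energy above the complex of the two partners at B3LYP-D3(BJ)/def2-SVP in the gas phase. Beside it stands a 13.3 kcal/mol barrier in electronic energy above the complex of the two partners at ωB97M-V/def2-TZVP//B3LYP-D3(BJ)/def2-SVP in the gas phase. How far have the bond changes come at that point? Judged by how far the bond changes have come at the transition state, 14% on average (under 40% early, over 60% late), the transition state is early; the per cent of the stretch says where it lies on the way, which is another measure.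

The atoms to watch now are C7 and C1 on one side, N9 and C2 on the other. At 25% of the stretch of the path in which the bonds change the electronic energy at B3LYP-D3(BJ)/def2-SVP in the gas phase is 12.0 kcal/mol above the complex of the two partners, with C7-C1 at 2.20 Å (bond order 0.31), N9-C2 at 2.49 Å (0.20).

Do C7-C1 and N9-C2 change together, or one after the other? Along the path N9-C2 lags behind C7-C1. In numbers, C7-C1 reaches half of its change at 43% of the stretch of the path in which the bonds change, and N9-C2 reaches half of its change at 59% of that stretch.

Back to the same pairs of atoms, C7 with C1 and N9 with C2. At 75% of the stretch of the path in which the bonds change the electronic energy at B3LYP-D3(BJ)/def2-SVP in the gas phase is 44.0 kcal/mol below the complex of the two partners, with C7-C1 at 1.52 Å (bond order 1.11), N9-C2 at 1.87 Å (0.85). The point at 75% of that stretch is not the path's end: its energy stands 64.2 kcal/mol above the minimum at the product end of the path. The step as a whole comes out at a reaction energy of -108.2 kcal/mol in electronic energy between the minima at the two ends of the path at B3LYP-D3(BJ)/def2-SVP in the gas phase.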